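`C=C/[CH:2]=[CH:5]\[CH:6]=[CH:9]/[CH2:4]CO>>C=C[CH2:2]/[CH:5]=[CH:6]\[CH:9]=[CH:4]\CO`

`C=C/[CH:2]=[CH:5]\[CH:6]=[CH:9]/[CH2:4]C(F)(F)F>>C=C[CH2:2]/[CH:5]=[CH:6]\[CH:9]=[CH:4]\C(F)(F)F`

The two reactions drawn here belong to one class: read from left to right, each is a [1,5]-sigmatropic hydrogen shift.

Single change between the two drawings: the group on C4, hydroxymethyl in the hydroxymethyl member, trifluoromethyl in the trifluoromethyl member; the rest of the drawing is identical. Each reactant is an open-chain conjugated triene. Reading along the chain: a vinyl group on C2, the double bond C5-C2, the single bond C6-C5, the double bond C9-C6, the single bond C4-C9, and then C4, a saturated carbon carrying H4, a second hydrogen and the varied group. Same bond changes for both members: H4-C4 breaks and H4-C2 forms, so H4 passes from one end of the five-carbon stretch C4, C9, C6, C5, C2 to the other. The double bonds shift along that stretch: C5-C2 drops to a single bond, C9-C6 drops to a single bond, C4-C9 rises to a double bond and C6-C5 rises to a double bond. Note the position: the varied group is bonded directly to C4, so it sits on a reacting atom, the one that gives up H4. Each product is again an open-chain triene. C2 is now a saturated carbon between the vinyl group and a conjugated diene running C5, C6, C9, C4, and the varied group stands at the C4 end of that diene.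

Every barrier below is an electronic energy in the gas phase; a barrier means, for both members, the height above the reactant at its lowest located minimum; one set of geometries, from B3LYP-D3(BJ)/def2-SVP, serves both levels; gaps of 1.0 kcal/mol or less are left uncalled.

The barriers at B3LYP-D3(BJ)/def2-SVP are 43.0 kcal/mol for the hydroxymethyl member and 40.3 kcal/mol for the trifluoromethyl member; the trifluoromethyl member's is the lower by 2.7 kcal/mol.

At B3LYP-D3(BJ)/def2-TZVP the calculation gives 44.0 kcal/mol for the hydroxymethyl member and 42.0 kcal/mol for the trifluoromethyl member, a gap of 2.0 kcal/mol with the trifluoromethyl member as the lower.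

Between B3LYP-D3(BJ)/def2-SVP and B3LYP-D3(BJ)/def2-TZVP the two barriers move by +1.0 kcal/mol (the hydroxymethyl member) and +1.7 kcal/mol (the trifluoromethyl member); taken as the trifluoromethyl member's barrier less the hydroxymethyl member's, the gap is -2.7 kcal/mol at B3LYP-D3(BJ)/def2-SVP and -2.0 kcal/mol at B3LYP-D3(BJ)/def2-TZVP, a move of 0.7 kcal/mol.

Across 146 counted pairs of 105 reactions in this class, the same change of level moves a barrier by 1.5 kcal/mol in the median and a pair's gap by 0.2 kcal/mol, sizes without sign; eight of ten gaps move by 0.4 kcal/mol or less; 58 of the pairs have a gap that is called at B3LYP-D3(BJ)/def2-SVP: at B3LYP-D3(BJ)/def2-TZVP the order is kept in 51 of these, turned round in none and too close to call in 7; the count takes in this pair too.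

If a further pair of this class is in question, take the gap at B3LYP-D3(BJ)/def2-SVP as the estimate of the gap at B3LYP-D3(BJ)/def2-TZVP, usually to within 0.4 kcal/mol; a single barrier is another matter: its median move, 1.5 kcal/mol, is at least twice the gap's, 0.2 kcal/mol; these numbers are on the change of level alone, not on how true either level is.

This pair's own move of the gap, 0.7 kcal/mol, lies beyond the 0.4 kcal/mol that covers eight cases of ten; the pair's order holds: the trifluoromethyl member has the lower barrier at B3LYP-D3(BJ)/def2-SVP and at B3LYP-D3(BJ)/def2-TZVP.

How often such an estimate holds was counted on some computed cases of the class; for further cases it may hold less often.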